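On seeing `C/[C:1](N)=[CH:7]\C[C:9](C)(N)[CH:3]=O` beside `C[C:1](N)([CH:3]=O)[CH:7]1C[C:9]1(C)N`, the forecaster thought of a shift of the formyl group across the double bond, coupled to a ring closure. The drawn structures show what has to happen. The formyl carbon C3 sits on the quaternary carbon C9, which also bears a methyl and an amino group. A methylene group links C9 to C7, and C7 is doubly bonded to C1, the carbon that carries the other amino group and a methyl group. In the product, C9, the methylene carbon and C7 make up a three-membered ring, and the formyl group stands on C1. With its labels the step reads `C/[C:1](N)=[CH:7]\C[C:9](C)(N)[CH:3]=O>>C[C:1](N)([CH:3]=O)[CH:7]1C[C:9]1(C)N`. The bond C9-C3 breaks. The bonds C1-C3 and C9-C7 are new bonds. The bond C1-C7 drops to a single bond. At the saddle point the reacting atoms C1, C3, C9 and C7 form a ring of four atoms.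

The forecaster reasoned that a carbon migrating between two carbons would get little orbital help from the carbonyl group. It reasoned further that the small ring being built should add to the cost. Some relief was expected from the substituents. The forecaster pictured C7 as the electron-rich end of an enamine that should be suited to attack C9. The amino group on C9 was thought to steady positive character there while the formyl unit would take up electron density. The barrier was nevertheless expected to stay high. For the geometry, the forecaster assumed that C7 would begin to bond to C9 early, so it expected C9-C7 to be the shorter of the two new contacts and C1-C3 to be still long. The forecaster judged that the reaction energy would push the saddle point toward neither end, and it expected a symmetric picture of the changing bonds.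

The geometry comes before any energy. The optimised saddle point has a single imaginary frequency of 811i cm-1, and in this motion C9-C3 makes up 48% of the stretching of the three forming and breaking bonds in the imaginary mode. The ring-closing contact appears as a C9-C7 distance of 2.02 Å at the transition state. On this distance, the forecast of 2.15 Å for C9-C7 was 0.13 Å too long, which counts as a hit. The migrating carbon stands at a C1-C3 distance of 1.73 Å, against a C1-C3 distance of 1.53 Å at the product end of the path. The blind forecast of 2.25 Å for C1-C3 at the transition state was 0.52 Å too long. The guess that C9-C7 would be the shorter of the two new contacts did not hold. The bond that C3 leaves shows a C9-C3 distance of 1.99 Å, against a C9-C3 distance of 1.53 Å at the reactant end of the path.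

How far has each bond come? As a convention, the bond orders are of Wiberg's kind, in the IAO basis and the charges are IAO charges, at B3LYP-D3(BJ)/def2-SVP. By this count, C1-C3 stands at 68% of its change in bond order at the transition state, while C9-C3 stands at 45% of its change in bond order. For the ring closure, C9-C7 stands at 27% of its change in bond order. The picture of the changing bonds is thus less symmetric than the forecaster expected. The former double bond is found as C1-C7 with a bond order of 1.16. Over the whole set, the three forming and breaking bonds have made 47% of their change in bond order on average. Where the saddle point lies on the path: the blind forecast that the transition state would be central holds: the transition state is central.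

There remains the height of the climb. For the energies, what follows is electronic energy at ωB97M-V/def2-TZVP on geometries from B3LYP-D3(BJ)/def2-SVP in the gas phase wherever nothing else is named, with each barrier counted from the minimum at the reactant end of the path. The two ends of the path are separated by an 11.1 kcal/mol reaction energy in electronic energy between the minima at the two ends of the path at ωB97M-V/def2-TZVP//B3LYP-D3(BJ)/def2-SVP in the gas phase. One functional yields a barrier of 74.9 kcal/mol in electronic energy above the minimum at the reactant end of the path at B3LYP-D3(BJ)/def2-SVP in the gas phase. A second one yields a barrier of 75.4 kcal/mol in electronic energy above the minimum at the reactant end of the path at M06-2X/def2-TZVP//B3LYP-D3(BJ)/def2-SVP in the gas phase. The third calculation arrives at a barrier of 76.0 kcal/mol in electronic energy above the minimum at the reactant end of the path at ωB97M-V/def2-TZVP//B3LYP-D3(BJ)/def2-SVP in the gas phase. Against this value, the blind forecast of 44.0 kcal/mol for the barrier in electronic energy above the minimum at the reactant end of the path at ωB97M-V/def2-TZVP//B3LYP-D3(BJ)/def2-SVP in the gas phase was 32.0 kcal/mol too low.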